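Which way round does the nitrile oxide `[O-][N+]#Cc1ccccc1Cl` add to the alkene `C=C(C)C`, and how high is the barrier of each orientation?

In `Clc1ccccc1[C:3]#[N+:7][O-:5]`, C3 carries a phenyl ring with a chlorine atom at the ortho position and is bonded to N7, and N7 is bonded to the terminal oxygen O5. N7 bears the formal positive charge and O5 the formal negative charge. In `C[C:1](C)=[CH2:2]`, C1 carries two methyl groups and C2 is a methylene end with two hydrogens. C3 and O5 are the two ends of the nitrile oxide that take on new partners, C1 and C2 are the two carbons that receive them, and two bonds form on either path. The fork lies in how these ends pair up. On the substituted carbon at oxygen path, C3-C2 forms and O5-C1 forms, and the product is `C[C:1]1(C)[CH2:2][C:3](c2ccccc2Cl)=[N:7][O:5]1`, with the two methyl groups on the ring carbon next to O5. On the substituted carbon at carbon path, C3-C1 forms and O5-C2 forms, and the product is `C[C:1]1(C)[CH2:2][O:5][N:7]=[C:3]1c1ccccc1Cl`, with the two methyl groups on the ring carbon next to C3. Both products are five-membered rings, and on either path C1-C2 drops to a single bond and C3-N7 drops to a double bond.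

The forecaster reasoned that the two methyl groups would push electron density toward C2 and make it the nucleophilic end of the alkene. It reasoned that C3 would be the electrophilic end of the nitrile oxide, and that the favourable pairing would be C3 with C2 and O5 with C1. It argued that bringing C3 and its ortho-chlorophenyl group onto C1 and its two methyl groups would be heavily penalised. The forecaster thought that the small oxygen end would tolerate C1 much better. The forecaster expected that the substituted carbon at oxygen path would have the lower barrier, and that a clear gap would separate the two paths.

The level is ωB97M-V/def2-TZVP//B3LYP-D3(BJ)/def2-SVP in the gas phase and the energies are given in electronic energy, unless something else is named; a barrier is counted from the separated molecules. The blind forecast that the substituted carbon at oxygen path would have the lower barrier holds: the barrier in electronic energy above the separated molecules at ωB97M-V/def2-TZVP//B3LYP-D3(BJ)/def2-SVP in the gas phase on the substituted carbon at carbon path, 17.1 kcal/mol, is higher than that on the substituted carbon at oxygen path, 13.9 kcal/mol. As for the size of the gap, the blind forecast of 5.0 kcal/mol for the gap by which the substituted carbon at oxygen path would lie below the other, both barriers taken in electronic energy above the separated molecules at ωB97M-V/def2-TZVP//B3LYP-D3(BJ)/def2-SVP in the gas phase, came out 1.8 kcal/mol too large, which counts as a hit.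

What remains is to follow each path to its saddle point. For how far each bond has come, bond orders are Wiberg bond orders in the IAO basis, at B3LYP-D3(BJ)/def2-SVP. At each transition state the reacting atoms C3, N7, O5, C1 and C2 form a ring of five atoms, and the transition state is early in both paths. Take the pairing of C3 with C2 and O5 with C1: the optimised structure has C3-C2 at 2.22 Å and O5-C1 at 2.39 Å at the transition state of the substituted carbon at oxygen path. C3-C2 stands at 30% of its change in bond order, and O5-C1 stands at 21% of its change in bond order. Now take the pairing of C3 with C1 and O5 with C2: here the optimised structure has C3-C1 at 2.23 Å and O5-C2 at 2.22 Å at the transition state of the substituted carbon at carbon path. C3-C1 stands at 31% of its change in bond order, and O5-C2 stands at 29% of its change in bond order.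

With both saddle points described, the two paths can be set side by side. The barrier in electronic energy above the separated molecules at ωB97M-V/def2-TZVP//B3LYP-D3(BJ)/def2-SVP in the gas phase of the substituted carbon at carbon path lies 3.2 kcal/mol above that of the substituted carbon at oxygen path. The substituted carbon at oxygen path is favoured over the substituted carbon at carbon path, of the paths computed. Turning to the products `CC1(C)CC(c2ccccc2Cl)=NO1` and `CC1(C)CON=C1c1ccccc1Cl`, the reaction energy in electronic energy between the separate, relaxed molecules of the two sides at ωB97M-V/def2-TZVP//B3LYP-D3(BJ)/def2-SVP in the gas phase on the substituted carbon at oxygen path, -50.7 kcal/mol, is lower than that on the substituted carbon at carbon path, -45.3 kcal/mol. Beside these figures, the barrier in electronic energy above the separated molecules at B3LYP-D3(BJ)/def2-SVP in the gas phase on the substituted carbon at carbon path, 12.7 kcal/mol, is higher than that on the substituted carbon at oxygen path, 9.0 kcal/mol.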